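`C[C:2](C)=[O+:7][O-:5].CC(C)(CC#N)[SH:4]`

The bonds to follow are C2-S4, O5-H4 and S4-H4, with their heavy atoms marked by labels in `C[C:2](C)=[O+:7][O-:5].CC(C)(CC#N)[SH:4]>>CC(C)(CC#N)[S:4][C:2](C)(C)[O:7][OH:5]`; H4 is the hydrogen that starts on S4. As drawn, from left to right, this step is an addition of the S-H bond of a single thiol molecule across a carbonyl oxide, computed in the gas phase.

The left side holds two molecules. The carbonyl oxide `C[C:2](C)=[O+:7][O-:5]` has a chain of three heavy atoms, C2, O7 and O5. C2 is joined to O7 by a double bond and bears two methyl groups. O7, the middle atom, has a formal positive charge, and O5, the terminal atom, has a formal negative charge. The thiol `CC(C)([SH:4])CC#N` is a tertiary thiol: S4 bears H4 and stands on a carbon with no hydrogen of its own, and a methylene arm from that carbon ends in the cyano group.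

The right side holds one molecule, the hydroperoxide `CC(C)(CC#N)[S:4][C:2](C)(C)[O:7][OH:5]`. The new C2-S4 bond joins the carbon skeletons of the two partners, and S4 stands as a thioether sulfur between two carbons that carry no hydrogen. S4-H4 breaks, and O5-H4 forms at the terminal oxygen of the chain. C2-O7 drops to a single bond, and C2 has four single bonds on this side. O7 and O5 carry no formal charge in the product, and the hydroperoxide group stands on the same carbon as S4.

Both reaction energies are differences between the separate, relaxed molecules of the two sides, product side less reactant side; in this class two molecules become one; everything here is at B3LYP-D3(BJ)/def2-SVP in the gas phase, the geometries and harmonic frequencies too; each species counts as an ideal gas at 1 atm, 298.15 K; what is called the entropy term is minus the temperature times the change of entropy: plus where entropy is lost, minus where it is gained. This step has an electronic reaction energy of -38.0 kcal/mol; in free energy it stands at -20.6 kcal/mol: a correction of +17.4 kcal/mol. Two molecules end as one, so free motion has turned into vibration: the entropy term alone comes to +13.5 kcal/mol; beside the entropy term stands +3.9 kcal/mol of zero-point energy and thermal enthalpy. Leaving the class aside and counting all 30,148 computed steps in which two molecules become one, none larger than 28 non-hydrogen atoms, +18.1 kcal/mol is the median correction, and from +16.0 kcal/mol to +19.8 kcal/mol lie four in five; for a similar step of a class not counted here the rule by the count of molecules says: add 18.1 kcal/mol to its electronic reaction energy; margin 2.1 kcal/mol. That margin comes from the classes counted, most of them cycloadditions, and does not hold for every class: many steps that join two molecules add only about 15 kcal/mol. For the 92 steps counted in this class alone the correction has a median of +17.8 kcal/mol and spans +17.0 kcal/mol to +19.1 kcal/mol in four cases of five; this step lies inside that range. The class's own rule puts the reaction energy in free energy of a further step of the class at its electronic reaction energy plus 17.8 kcal/mol, margin 1.3 kcal/mol, that range's farthest reach from its median, which covers at least four in five of the counted steps; what the margin covers is the correction's spread, not the error of a reaction energy. Here the rule by the count of molecules yields -19.9 kcal/mol and the calculation -20.6 kcal/mol: a gap of 0.7 kcal/mol, inside that rule's margin of 2.1 kcal/mol. The class's rule yields -38.0 kcal/mol plus 17.8 kcal/mol, that is -20.2 kcal/mol, and leaves 0.4 kcal/mol to the computed -20.6 kcal/mol: inside the class's margin of 1.3 kcal/mol; on this step the class's rule is the closer of the two.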